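Looking at `CC1OC1C=C=N` going to `[H]/N=C(C)/C=C\C=O`, the forecaster thought of an epoxide opening coupled with a methyl migration in one motion. Let us put the labelled reaction on the board: `N=[C:1]=[CH:4][CH:8]1[O:6][CH:2]1[CH3:7]>>[H]/N=[C:1](/[CH:4]=[CH:8]\[CH:2]=[O:6])[CH3:7]`. We can read the bookkeeping straight off it. C8-O6 breaks, which opens the three-membered ring. C7-C2 breaks and C7-C1 forms, and that carries the methyl carbon from the old epoxide carbon to the central carbon of the cumulated unit.

Now the forecaster's argument. The forecaster reasoned that a saturated carbon would be a poor migrating group over such a distance, since it could not spread its bonding electrons between two partners. It reasoned that opening the small ring and reaching a conjugated product would help, but that this would only partly pay for stretching two sigma bonds at once. The barrier was therefore expected to be high. For the geometry, the forecaster judged the epoxide carbon-oxygen bond to be weak, and it expected that bond to be stretched a good way at the saddle point. The forecaster argued that this cleavage should be what lets C2 release the methyl group, so the methyl's old bond was expected to be stretched as well, with the new bond still unmade. With both breaking bonds partly gone, the forecaster pictured a transition state in the middle of the path.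

We turn to the optimised saddle point, where the reacting atoms form a ring of six atoms. We start with the epoxide bond. In the starting epoxide the calculation has a C8-O6 distance of 1.43 Å at the reactant end of the path, and the saddle point has a C8-O6 distance of 2.26 Å at the transition state. The forecast of 2.05 Å for C8-O6 is 0.21 Å shorter than the calculated value.

Next we follow the methyl carbon and its old partner. This bond starts from a C7-C2 distance of 1.51 Å at the reactant end of the path, and at the top of the path we find a C7-C2 distance of 1.86 Å at the transition state. For this length, the forecast of 2.15 Å for C7-C2 is 0.29 Å longer than the calculated value. On the other side of the methyl carbon the computed structure has a C7-C1 distance of 2.31 Å.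

How far has each bond come? One convention before we answer: bond orders are Wiberg bond orders in the IAO basis and charges are IAO charges, at B3LYP-D3(BJ)/def2-SVP. By that count C8-O6 has made 90% of its change in bond order at the transition state, while C7-C2 has made 40% of its change in bond order. For the new bond, C7-C1 has made 25% of its change in bond order. Over all three, on average the three forming and breaking bonds stand at 52% of their change in bond order. As to where the saddle point sits, the blind forecast that the transition state would be central holds: this is a central transition state.

That leaves the height of the climb. A word on the energies: what follows is electronic energy at ωB97M-V/def2-TZVP on geometries from B3LYP-D3(BJ)/def2-SVP in the gas phase wherever nothing else is named, with each barrier counted from the minimum at the reactant end of the path. Between the two ends the calculation gives a reaction energy of -23.7 kcal/mol in electronic energy between the minima at the two ends of the path at ωB97M-V/def2-TZVP//B3LYP-D3(BJ)/def2-SVP in the gas phase. The climb itself comes out as a barrier of 68.7 kcal/mol in electronic energy above the minimum at the reactant end of the path at ωB97M-V/def2-TZVP//B3LYP-D3(BJ)/def2-SVP in the gas phase. The blind forecast of 50.0 kcal/mol for the barrier in electronic energy above the minimum at the reactant end of the path at ωB97M-V/def2-TZVP//B3LYP-D3(BJ)/def2-SVP in the gas phase lies 18.7 kcal/mol under the calculated value.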